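What becomes of each atom when this ketene meets this alkyne, and how high is the barrier of that step?

Let us begin with the groups that stand at the reacting atoms, reading them from the drawing: `CC(=O)OC[C:2](=[C:10]=[O:6])[C:9](C)=[O:7].CO[C:4]#[CH:5]>>CO[c:4]1[o:7][c:9](C)[c:2](COC(C)=O)[c:10](=[O:6])[cH:5]1`. The step drawn here, read from left to right, is a [4+2] cycloaddition of an alpha-oxoketene with an alkyne to a 4H-pyran-4-one.

In the first molecule, C2 carries an acetoxymethyl group, a methylene joined through oxygen to an acetyl group, and it stands between two further carbons. One of them is C10, the central carbon of the ketene unit: C2 is double-bonded to C10, and C10 is double-bonded to O6. The other is C9, a ketone carbon that bears a methyl group and a double bond to O7. So a chain of four atoms runs O7, C9, C2, C10, with the ketone oxygen at one end and the ketene carbon at the other. The second molecule is a terminal alkyne: C4 bears a methoxy group, C5 bears a hydrogen, and a triple bond joins them.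

Two new bonds form, and both run between the molecules. O7-C4 joins the ketone oxygen to the carbon with the methoxy group, and C10-C5 joins the ketene carbon to the carbon with the hydrogen. Within the first molecule, C2-C10 drops to a single bond, C9-C2 rises to a double bond, and O7-C9 drops to a single bond. In the alkyne, C4-C5 drops to a double bond. C10-O6 is drawn double on both sides of the arrow.

The product has a new six-membered ring with O7 as its one oxygen; C4 carries the methoxy group beside that oxygen, and C10 is the ring's carbonyl carbon.

Barriers from the separated molecules, in electronic energy, in the gas phase, on geometries optimised at B3LYP-D3(BJ)/def2-SVP. This step's barrier reads 5.3 kcal/mol at B3LYP-D3(BJ)/def2-SVP and 12.2 kcal/mol at ωB97M-V/def2-TZVP, a move by +6.9 kcal/mol. The class's own record, 47 steps computed alike: a median move of +7.3 kcal/mol, eight of ten from +6.1 kcal/mol to +8.3 kcal/mol: this step lies inside that span. In eight of ten or more of these steps the class's median, added to the barrier at B3LYP-D3(BJ)/def2-SVP, gave the barrier at ωB97M-V/def2-TZVP to within 1.2 kcal/mol: on a next step of the class computed alike allow for that much. Held against this step: the sum, 12.6 kcal/mol, lies 0.4 kcal/mol from the barrier at ωB97M-V/def2-TZVP, 12.2 kcal/mol: inside the allowance.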